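Note to self, the step as drawn: `c1c(C(=O)Nc2sc3c(c(O)cc(c3)N3[C@H](C)C3)n2)ccc(-[c:5]2[n:8][n:7][c:11](C)[n:6][n:9]2)c1.C1C[C@@H]2C[C@H]1[CH:3]=[CH:4]2>>[C@H:3]12[C@H]3CC[C@H](C3)[C@@H:4]2[C@:5]2(c3ccc(C(=O)Nc4sc5c(n4)c(cc(c5)N4C[C@H]4C)O)cc3)[N:9]=[N:6][C@@:11]1(C)[N:7]=[N:8]2`.

The forecaster thought that the ring of the substrate would act as a diene across C5 and C11 toward the alkene of the norbornene. It reasoned that the filled orbital of the alkene would donate into a low empty orbital of the ring. The forecaster expected well-matched orbitals to give an early transition state with both forming bonds long. The forecaster judged that the ring would be not especially activated. It reasoned that the methyl group would donate slightly and that the aryl group would withdraw only mildly. The forecaster assumed that the two bound partners would have to give up part of their attraction, and that this would add to the barrier.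

The forecaster reasoned that C3 and C4 would be nearly equivalent, so that any asymmetry would have to come from the ring. It expected the two forming bonds to be only mildly unequal. The forecaster argued that pyramidalizing the aryl-bearing C5 would cost conjugation between the aryl ring and the tetrazine. It expected the methyl-bearing C11 to lose no such conjugation and to pyramidalize earlier. The forecaster therefore expected C11-C3 to be slightly shorter than C5-C4 in the transition structure.

The reaction is a cycloaddition of an alkene to a tetrazine, as far as the bicycle that still holds nitrogen.

Reading the drawing: the six-membered ring of the substrate holds C5, N8, N7, C11, N6 and N9, with the aryl group on C5 and the methyl group on C11. C5-C4 and C11-C3 are the two new bonds. In the product C3 and C4 are joined by a single bond, N7-N8 and N9-N6 are drawn as double bonds, and C5 and C11 each carry four single bonds. The three-membered nitrogen ring, the hydroxyl group and the amide look the same on both sides of the arrow.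

How high is the step?

Behind both energies and geometries stands a neural network potential named OrbMol v2. The potential stands in for ωB97M-V with def2-TZVPD. Energies and geometries both carry a correction from a small network taught on related steps at the potential's target DFT level.

Barriers are counted from the complex of both partners, in gas-phase electronic energy.

For this step the computation gives a barrier of 14.4 kcal/mol. The blind guess of 16.0 kcal/mol for the barrier ended up 1.6 kcal/mol too high. Beside it stands an energy of reaction of -22.3 kcal/mol between the minima at either end. Just one starting conformer and arrangement of the partners was followed.

Now the picture at the transition state. GFN2-xTB yielded both the charges and the Wiberg bond orders. The two new bonds show a C5-C4 bond order of 0.26 at the saddle and a C11-C3 bond order of 0.30. The alkene carbons come next, with a C4-C3 bond order of 1.52. Around C5 the ring shows an N8-C5 bond order of 1.22 and a C5-N9 bond order of 1.26. Around C11 it shows a C11-N7 bond order of 1.22 and a C11-N6 bond order of 1.25. The two nitrogen-nitrogen bonds stand at an N7-N8 bond order of 1.56 and an N9-N6 bond order of 1.51.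

Now the distances of the two new bonds, where the computation finds a C5-C4 separation of 1.56 Å at the path's end and C11-C3 measuring 1.55 Å in the path's last minimum. Next comes C5-C4 measuring 2.20 Å at the transition state. The forecast of 2.29 Å for C5-C4 ended up 0.09 Å too long. The other new bond shows C11-C3 at 2.15 Å at the saddle. The guess of 2.20 Å for C11-C3 proved 0.05 Å too long.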